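Let us put the step on the board, `CC/[CH:1]=[N+:3](/C)[O-:6].C/[CH:9]=[N:8]/C>>CC[C@@H:1]1[N:3](C)[O:6][N:8](C)[C@H:9]1C`, and name the bonds that change. C1-C9 forms and O6-N8 forms. C1-N3 drops to a single bond, and C9-N8 drops to a single bond. Reading the left side, C1 carries an ethyl group and a hydrogen and is double-bonded to N3, which bears a methyl group and a positive formal charge. N3 also holds O6, which has the negative formal charge. On the partner, C9 carries a methyl group and a hydrogen and is double-bonded to N8, which bears a methyl group of its own. Reading the right side, C1, N3, O6, N8 and C9 make up a ring of five atoms, and the formal charges are gone.

As drawn, from left to right, this step is a 1,3-dipolar cycloaddition of a nitrone to an imine. This way round is one of two ways in which these two partners could add; calculation alone does not settle which way such partners take in an experiment.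

The saddle point between the two sides is endo, and we locate it, along with the minima on both sides, at B3LYP-D3(BJ)/def2-SVP. That is the level of the geometry, and every other level on our board is a single point on those structures. How high does the saddle point stand above the separated molecules at each level? How far does that number differ from one level to the next, and what does each level say of the step's reaction energy?

To fix our terms, here the level is B3LYP-D3(BJ)/def2-SVP in the gas phase, energies are told in electronic energy and a barrier is measured from the separated molecules, save where something else is named. For the level that found the structures, the calculation gives a 21.0 kcal/mol barrier at B3LYP-D3(BJ)/def2-SVP in the gas phase, in electronic energy, above the separated molecules. The step itself carries a reaction energy of 4.4 kcal/mol at B3LYP-D3(BJ)/def2-SVP in the gas phase, in electronic energy, between the separate, relaxed molecules of the two sides.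

We keep the basis set and exchange the functional for PBE0-D3(BJ)/def2-SVP. On the same geometries the calculation yields a 19.2 kcal/mol barrier at PBE0-D3(BJ)/def2-SVP//B3LYP-D3(BJ)/def2-SVP in the gas phase, in electronic energy, above the separated molecules. For the step itself we write down a reaction energy of -1.9 kcal/mol at PBE0-D3(BJ)/def2-SVP//B3LYP-D3(BJ)/def2-SVP in the gas phase, in electronic energy, between the separate, relaxed molecules of the two sides. Against the level of the geometry, from B3LYP-D3(BJ)/def2-SVP to PBE0-D3(BJ)/def2-SVP//B3LYP-D3(BJ)/def2-SVP the barrier, counted from the separated molecules, falls by 1.8 kcal/mol; both barriers are in electronic energy in the gas phase.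

Now functional and basis set both change, and we move to M06-2X/def2-TZVP. On those geometries we arrive at a 29.4 kcal/mol barrier at M06-2X/def2-TZVP//B3LYP-D3(BJ)/def2-SVP in the gas phase, in electronic energy, above the separated molecules. The step itself comes to a reaction energy of 3.1 kcal/mol at M06-2X/def2-TZVP//B3LYP-D3(BJ)/def2-SVP in the gas phase, in electronic energy, between the separate, relaxed molecules of the two sides. Set beside the level of the geometry, from B3LYP-D3(BJ)/def2-SVP to M06-2X/def2-TZVP//B3LYP-D3(BJ)/def2-SVP the barrier, counted from the separated molecules, rises by 8.4 kcal/mol; both barriers are in electronic energy in the gas phase.

Then we exchange the functional once again, keeping that basis set, for ωB97X-D/def2-TZVP. On the board goes a 27.8 kcal/mol barrier at ωB97X-D/def2-TZVP//B3LYP-D3(BJ)/def2-SVP in the gas phase, in electronic energy, above the separated molecules. Beneath it we write a reaction energy of 4.3 kcal/mol at ωB97X-D/def2-TZVP//B3LYP-D3(BJ)/def2-SVP in the gas phase, in electronic energy, between the separate, relaxed molecules of the two sides. Once more against the level of the geometry, from B3LYP-D3(BJ)/def2-SVP to ωB97X-D/def2-TZVP//B3LYP-D3(BJ)/def2-SVP the barrier, counted from the separated molecules, rises by 6.8 kcal/mol; both barriers are in electronic energy in the gas phase.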